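`C=CC[N+:7](=[CH2:4])[O-:8].c1ccc([C:3]#[CH:1])nc1`

What happens to the barrier of this cycloaddition when the group on C3 of the alkyne is a 2-pyridyl ring in place of a methyl group?

Let us begin with the drawings, and take the partners in turn. The nitrone `C=CC[N+:7](=[CH2:4])[O-:8]` carries an allyl group on N7, and its C4 is a bare methylene end. O8 bears the formal negative charge and N7 the formal positive one. The alkyne is `[CH:1]#[C:3]c1ccccn1` in one member and `[CH:1]#[C:3]C` in the other. In both, C1 is the terminal carbon and carries a hydrogen. Two bonds form, C4-C3 and O8-C1, and they close a ring of five atoms, as in `C=CC[N:7]1[CH2:4][C:3](c2ccccn2)=[CH:1][O:8]1`. The group that varies sits directly on C3, an atom that gains a bond.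

What could one say from the structures alone? The forecaster reasoned that the difference would come from the alkyne. It expected the methyl group to do little for the forming bonds. The forecaster reasoned that the 2-pyridyl ring would lower the alkyne's empty orbital and would stabilise C3 by conjugation. The forecaster expected the ring's size near C3 to cost some energy, but it judged that cost small because the C4-C3 bond would still be long. The forecaster concluded that the 2-pyridyl member would have the lower barrier, and it guessed a figure for the gap.

Energies are given in electronic energy at ωB97M-V/def2-TZVP//B3LYP-D3(BJ)/def2-SVP in the gas phase, unless something else is named, and a barrier is counted from the separated molecules. On the direction of the change, the blind forecast that the 2-pyridyl member would have the lower barrier holds: the barrier in electronic energy above the separated molecules at ωB97M-V/def2-TZVP//B3LYP-D3(BJ)/def2-SVP in the gas phase for the 2-pyridyl member, 10.0 kcal/mol, is lower than that for the methyl member, 15.1 kcal/mol. The blind forecast of 3.0 kcal/mol for the gap by which the 2-pyridyl member would lie below the other, both barriers taken in electronic energy above the separated molecules at ωB97M-V/def2-TZVP//B3LYP-D3(BJ)/def2-SVP in the gas phase, came out 2.1 kcal/mol too small. In the calculation, the barrier in electronic energy above the separated molecules at ωB97M-V/def2-TZVP//B3LYP-D3(BJ)/def2-SVP in the gas phase of the 2-pyridyl member lies 5.1 kcal/mol below that of the methyl member.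

Now look at the transition states themselves. The group sits on C3. The bond to ask about next is C4-C3, with O8-C1 as its partner. The charges are IAO charges and the bond orders are of Wiberg's kind, in the IAO basis, at B3LYP-D3(BJ)/def2-SVP. For this pair of forming bonds, at the transition state of the 2-pyridyl member, C4-C3 and O8-C1 are about equally far along. The transition state is early in both members. The two members are about the same in the mean share of their change in bond order that the two forming bonds have made, the charge on O8 and the synchronicity, all at the transition state.

The calculation also separates the members at the three carbon atoms of the forming bonds. On C3 itself, the charge on C3 at the transition state of the methyl member, -0.08 e, is more positive than that at the transition state of the 2-pyridyl member, -0.11 e. On C4, its bonding partner, the charge on C4 at the transition state of the methyl member, -0.20 e, is more negative than that at the transition state of the 2-pyridyl member, -0.17 e. At the terminal carbon, the charge on C1 at the transition state of the 2-pyridyl member, -0.14 e, is more positive than that at the transition state of the methyl member, -0.17 e.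

The step ends in the closed ring, and the reaction energy in electronic energy between the separate, relaxed molecules of the two sides at ωB97M-V/def2-TZVP//B3LYP-D3(BJ)/def2-SVP in the gas phase for the 2-pyridyl member, -54.6 kcal/mol, is lower than that for the methyl member, -48.8 kcal/mol. At the geometry's own level, the barrier in electronic energy above the separated molecules at B3LYP-D3(BJ)/def2-SVP in the gas phase for the methyl member, 10.3 kcal/mol, is higher than that for the 2-pyridyl member, 4.8 kcal/mol.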